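`C[C:3]#[N+:8][CH2-:7].C[C:5]#[C:2]c1ccccc1Cl`

A methyl group on C3, a methylene at C7, a methyl group on C5 and a phenyl ring on C2: these are the groups at the reacting atoms in `C[C:3]#[N+:8][CH2-:7].C[C:5]#[C:2]c1ccccc1Cl>>C[C:3]1=[N:8][CH2:7][C:5](C)=[C:2]1c1ccccc1Cl`. The step drawn here, read from left to right, is a 1,3-dipolar cycloaddition of a nitrile ylide to an alkyne. The nitrile ylide `[CH2-:7][N+:8]#[C:3]C` is a three-atom chain of C3, N8 and C7, with a plus charge drawn on N8 and a minus charge on C7. C3 carries no hydrogen, and C7 carries two. The alkyne `C[C:5]#[C:2]c1ccccc1Cl` has a carbon substituent at each end, and its phenyl ring bears a chlorine on the ring carbon next to the one bonded to C2. Two bonds form: C3-C2 joins the carbon end of the ylide to the alkyne carbon that bears the phenyl ring, and C7-C5 joins the methylene to the alkyne carbon that bears the methyl group. C2-C5, a triple bond in the alkyne, is a double bond in `CC1=NCC(C)=C1c1ccccc1Cl`. The carbon-nitrogen triple bond of the ylide is a double bond in the product, and the drawn charges are gone. The new ring in the product has five atoms, one of them nitrogen. Every structure stays as optimised in the gas phase; a solvent model changes the energy alone; all barriers rest on electronic energies from B3LYP-D3(BJ)/def2-SVP; the zero of every barrier is the separated molecules. This step's barrier stands at 3.9 kcal/mol in the gas phase and at 5.0 kcal/mol in a conductor-like polarizable continuum model of toluene: a change of +1.1 kcal/mol. With 305 steps of this class counted, eight of ten shifts lie from +0.6 kcal/mol to +1.4 kcal/mol, around a median of +1.0 kcal/mol; this step belongs to those counted and lies within that span. For a further step that belongs to this class, its barrier in the gas phase plus 1.0 kcal/mol stands for the one in the conductor-like model of toluene, the margin being 0.4 kcal/mol, the span's greatest distance from the median; what the margin covers is the shift's spread among the counted steps, not a model's error. Taking this step as the case, 3.9 kcal/mol plus 1.0 kcal/mol is 4.9 kcal/mol; the calculation in the conductor-like model of toluene gives 5.0 kcal/mol; the gap, 0.1 kcal/mol, lies inside the margin; with nothing added the gap would be 1.1 kcal/mol.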